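`CCCC[S:1]CC.C[C:2](=[O:7])[O:4][OH:6]`

Look first at what sits on the reacting atoms. Sulfur S1 carries a butyl group and an ethyl group. In the other molecule, O6 carries H6 and is joined to O4, and O4 sits on the carbon C2, which also bears the carbonyl oxygen O7 and a methyl group. Here is the whole step as drawn: `CCCC[S:1]CC.C[C:2](=[O:7])[O:4][OH:6]>>CCCC[S@:1](CC)=[O:6].C[C:2]([OH:7])=[O:4]`.

As drawn, from left to right, this step is an oxidation of a sulfide or thiophene at sulfur by a peracid. The barrier is computed for the neutral sulfide and the neutral peracid in the gas phase, so it gives no rate, and this step alone does not show how a sulfide compares with its sulfoxide.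

Which bonds have to change? You can read that off the two sides: S1-O6 forms and O6-O4 breaks, while O6-H6 breaks and H6-O7 forms. On the acid side, C2-O7 drops to a single bond and O4-C2 rises to a double bond.

How high should the climb be? The forecaster pictured sulfur attacking O6 and H6 passing to O7 in one cyclic transition state. It reasoned that a weak oxygen-oxygen bond and a high-lying sulfur lone pair would ease the climb. And the energy of the whole step? The forecaster reasoned that a weak oxygen-oxygen bond would be traded for a strong sulfur-oxygen bond. It expected a strongly negative reaction energy.

Now to the numbers, and first their convention: energies are given in electronic energy at ωB97M-V/def2-TZVP//B3LYP-D3(BJ)/def2-SVP in the gas phase and a barrier is counted from the separated molecules, unless something else is named. The calculation finds a barrier that comes to 14.6 kcal/mol above the separated molecules, in electronic energy at ωB97M-V/def2-TZVP//B3LYP-D3(BJ)/def2-SVP in the gas phase. The blind forecast of 14.0 kcal/mol for the barrier in electronic energy above the separated molecules at ωB97M-V/def2-TZVP//B3LYP-D3(BJ)/def2-SVP in the gas phase turned out 0.6 kcal/mol too low, which counts as a hit.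

But is that the only number you can call the barrier? Take the zero-point energy next, and you get a barrier that comes to 14.2 kcal/mol above the separated molecules, in electronic energy with zero-point energy at ωB97M-V/def2-TZVP//B3LYP-D3(BJ)/def2-SVP in the gas phase. Go on to enthalpy and you reach a barrier that comes to 14.4 kcal/mol above the separated molecules, in enthalpy at ωB97M-V/def2-TZVP//B3LYP-D3(BJ)/def2-SVP in the gas phase.

The free energy of activation is the difference in free energy between the saddle point and the separated molecules in a chosen standard state.

What does it come to here? With harmonic modes you have a barrier that comes to 24.5 kcal/mol above the separated molecules, in free energy (harmonic, 1 atm) at ωB97M-V/def2-TZVP//B3LYP-D3(BJ)/def2-SVP in the gas phase. Treat the low modes differently and you find a barrier that comes to 26.3 kcal/mol above the separated molecules, in free energy (low modes after Grimme, 1 atm) at ωB97M-V/def2-TZVP//B3LYP-D3(BJ)/def2-SVP in the gas phase. Now change the standard state, and the harmonic case stands at a barrier that comes to 22.6 kcal/mol above the separated molecules, in free energy (harmonic, 1 M) at ωB97M-V/def2-TZVP//B3LYP-D3(BJ)/def2-SVP in the gas phase. The same change to the Grimme case gives a barrier that comes to 24.4 kcal/mol above the separated molecules, in free energy (low modes after Grimme, 1 M) at ωB97M-V/def2-TZVP//B3LYP-D3(BJ)/def2-SVP in the gas phase.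

Where does the step lead? The path ends with a -52.6 kcal/mol reaction energy between the minima at the two ends of the path, in electronic energy at ωB97M-V/def2-TZVP//B3LYP-D3(BJ)/def2-SVP in the gas phase. It also carries a -41.8 kcal/mol reaction energy between the minima at the two ends of the path, in electronic energy at B3LYP-D3(BJ)/def2-SVP in the gas phase. The step has a -44.4 kcal/mol reaction energy between the separate, relaxed molecules of the two sides, in electronic energy at ωB97M-V/def2-TZVP//B3LYP-D3(BJ)/def2-SVP in the gas phase. The blind forecast of -52.0 kcal/mol for the reaction energy in electronic energy between the separate, relaxed molecules of the two sides at ωB97M-V/def2-TZVP//B3LYP-D3(BJ)/def2-SVP in the gas phase turned out 7.6 kcal/mol too low.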